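`C[Si](C)(C)O[C:5]1=[C:9](C)[CH2:1]S[CH2:7]1`

I start with the ring as drawn. It has five members: sulfur, C1, C9, C5 and C7. C5 carries the trimethylsilyloxy group. C9 carries a methyl group. These two carbons share the ring's one double bond. C1 is bonded to sulfur and C9. C7 is bonded to sulfur and C5. Both are methylene carbons. I write the step down: `C[Si](C)(C)O[C:5]1=[C:9](C)[CH2:1]S[CH2:7]1>>C[Si](C)(C)O[c:5]1[c:9](C)[cH:1]s[cH:7]1.[H][H]`.

The step drawn here, read from left to right, is a loss of dihydrogen from a five-membered ring (a 1,4-elimination across the ring).

Now I list the bonds. C1-H1 breaks. H7-C7 breaks. H7-H1 forms. I draw the product ring with alternating bonds and compare it with the reactant. C7-C5 rises to a double bond. C9-C1 rises to a double bond. C5-C9 drops to a single bond. That settles what the drawings say, and I move on to the energies.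

The saddle point and the minima on both sides were optimised at B3LYP-D3(BJ)/def2-SVP. Every other level I use is a single point on those geometries. I have three questions. How high is the saddle point? How far does that height differ from level to level? What energy separates the two sides of the reaction?

The level is B3LYP-D3(BJ)/def2-SVP in the gas phase, the energies are given in electronic energy and a barrier is counted from the reactant at its lowest located minimum, unless something else is named. I take the geometry's own level and find a barrier of 61.5 kcal/mol in electronic energy above the reactant at its lowest located minimum at B3LYP-D3(BJ)/def2-SVP in the gas phase. I keep the functional and turn to the next basis set, which brings a barrier of 61.8 kcal/mol in electronic energy above the reactant at its lowest located minimum at B3LYP-D3(BJ)/def2-TZVP//B3LYP-D3(BJ)/def2-SVP in the gas phase. Then I change the functional and keep that basis set, and the calculation yields a barrier of 64.9 kcal/mol in electronic energy above the reactant at its lowest located minimum at ωB97M-V/def2-TZVP//B3LYP-D3(BJ)/def2-SVP in the gas phase.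

Now I turn to the two ends of the path. The geometry's own level has a reaction energy that comes to 17.6 kcal/mol in electronic energy between the separate, relaxed molecules of the two sides at B3LYP-D3(BJ)/def2-SVP in the gas phase. Next I write down a reaction energy that comes to 15.1 kcal/mol in electronic energy between the separate, relaxed molecules of the two sides at B3LYP-D3(BJ)/def2-TZVP//B3LYP-D3(BJ)/def2-SVP in the gas phase. The third entry is a reaction energy that comes to 18.0 kcal/mol in electronic energy between the separate, relaxed molecules of the two sides at ωB97M-V/def2-TZVP//B3LYP-D3(BJ)/def2-SVP in the gas phase.

That leaves the shifts in the barrier. I set each single point against the geometry's own level, in the same order as before.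

In electronic energy in the gas phase, the change from B3LYP-D3(BJ)/def2-SVP to B3LYP-D3(BJ)/def2-TZVP//B3LYP-D3(BJ)/def2-SVP moves the barrier, counted from the reactant at its lowest located minimum, by 0.3 kcal/mol: the two values count as about the same. In electronic energy in the gas phase, the change from B3LYP-D3(BJ)/def2-SVP to ωB97M-V/def2-TZVP//B3LYP-D3(BJ)/def2-SVP raises the barrier, counted from the reactant at its lowest located minimum, by 3.4 kcal/mol.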